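`C[C:6]#[N+:4][CH2-:8].c1ccc([C:9]#[CH:7])nc1>>C[C:6]1=[N:4][CH2:8][C:9](c2ccccn2)=[CH:7]1`

`C[C:6]#[N+:4][CH2-:8].O=[N+]([O-])c1ccc([C:9]#[CH:7])cc1>>C[C:6]1=[N:4][CH2:8][C:9](c2ccc([N+](=O)[O-])cc2)=[CH:7]1`

The two reactions shown share their class: either one, taken from left to right as drawn, is a 1,3-dipolar cycloaddition of a nitrile ylide to an alkyne.

The single change between the two structures is the group on C9: a 2-pyridyl group in the 2-pyridyl member, a 4-nitrophenyl group in the 4-nitrophenyl member. The left-hand side of each member holds two separate molecules. One is the nitrile ylide, the same in both members: C6 carries a methyl group and is joined by a triple bond to N4, and N4 carries the methylene end C8, with a formal plus charge on N4 and a formal minus charge on C8. The other is a terminal alkyne, with a hydrogen on C7 and the varied group on C9. The right-hand side of each member is one molecule, with a five-membered ring of C6, N4, C8, C9 and C7. That ring has two bonds that the left-hand side lacks, C6-C7 and C8-C9, both new carbon-carbon single bonds. No bond is broken outright: the C7-C9 triple bond of the alkyne stands as a double bond in the ring, and the carbon-nitrogen triple bond of the ylide stands as a double bond there too. The formal charges on N4 and C8 are gone. The changed group sits directly on an atom whose bonds change: on the left it is bound to the alkyne carbon C9, on the right to the ring carbon C9, which carries the new bond to C8 and the double bond to C7. In the 2-pyridyl member the pyridine nitrogen stands next to the ring carbon bound to C9; in the 4-nitrophenyl member the nitro group stands across the benzene ring from that carbon.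

Only the kind of energy changes; level and medium stay B3LYP-D3(BJ)/def2-SVP and the gas phase; for both members the reaction energy is taken between the separate, relaxed molecules of the two sides, right-hand side less left-hand side; which member has the lower, that is the more negative, reaction energy is said only for differences above 1.0 kcal/mol; the structures of reactants and products were optimised once, at B3LYP-D3(BJ)/def2-SVP, and their harmonic frequencies come from that level too; free energy is meant at 298.15 K, with each molecule as an ideal gas at 1 atm; both reactions join two molecules into one; the entropy lost with the free motion of two molecules enters only the free energy, with a plus sign.

In electronic energy the 2-pyridyl member shows a reaction energy of -98.2 kcal/mol, the 4-nitrophenyl member one of -95.0 kcal/mol; the two differ by 3.2 kcal/mol, with the 2-pyridyl member the lower.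

The 2-pyridyl member's reaction energy in free energy amounts to -79.0 kcal/mol, the 4-nitrophenyl member's to -76.4 kcal/mol: the 2-pyridyl member is lower in reaction energy by 2.6 kcal/mol.

Subtracting the 2-pyridyl member's reaction energy from the 4-nitrophenyl member's gives the energy of a formal exchange: the 4-nitrophenyl member's reaction forwards, the 2-pyridyl member's backwards.

From electronic energy to free energy, +19.2 kcal/mol is the shift of the 2-pyridyl member's reaction energy and +18.6 kcal/mol that of the 4-nitrophenyl member's; the difference between the two changes by 0.6 kcal/mol, from +3.2 kcal/mol to +2.6 kcal/mol.

Within the class (330 counted pairs from 305 reactions), the median sizes are 19.2 kcal/mol for the shift of a reaction energy and 0.4 kcal/mol for the change of a difference; in eight pairs out of ten the change stays at 0.8 kcal/mol or less; of 193 pairs with a lower member in electronic energy, that member is still the lower in free energy in 169, the other one in none, and the call is too close in 24; this pair is one of the pairs counted for the class.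

If a further pair from the class is to be judged, carry the difference in electronic energy over unchanged; eight times out of ten the difference in free energy lies within 0.8 kcal/mol of that; in 169 of the 193 ranked pairs the lower member stays the same; for a single reaction energy the median shift is 19.2 kcal/mol: at least twice a difference's 0.4 kcal/mol; what is measured is the change of the kind of energy, not the error of the harmonic treatment.

This pair: a change of 0.6 kcal/mol in the difference, within the 0.8 kcal/mol that covers eight pairs in ten; the ranking is the same both times: the 2-pyridyl member lies lower in electronic energy and in free energy.

How often such an estimate holds was counted on some computed cases of the class; for further cases it may hold less often.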